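Start with what sits on the reacting atoms in `Fc1c(F)c(F)c(/[CH:5]=[CH:4]\[O:7][CH2:1][C:9]#[CH:8])c(F)c1F>>Fc1c(F)c(F)c([C@@H:5]([CH:8]=[C:9]=[CH2:1])[CH:4]=[O:7])c(F)c1F`. C5 carries a pentafluorophenyl group and one hydrogen, and a double bond joins it to C4. C4 carries one hydrogen and O7, so this alkene is an enol ether. O7 links C4 to C1, a methylene carbon with two hydrogens. C1 is bonded to C9, the inner carbon of a terminal alkyne, and C8 is the end carbon of that alkyne, with one hydrogen on it. The aryl group is a six-membered carbon ring with five fluorine atoms, one on every ring carbon except the carbon bonded to C5. The oxygen therefore has two arms: an alkenyl arm ending in the aryl group and a propargyl arm ending in the terminal alkyne.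

On the product side, C5 is a stereocentre with four different groups: its hydrogen, the pentafluorophenyl group, a formyl group made of C4 and O7, and an allene attached through C8. In that allene, C8 keeps its hydrogen, C9 is the central carbon and C1 is the methylene end.

The step drawn here, read from left to right, is a propargyl Claisen-type [3,3]-sigmatropic rearrangement to an allene.

Now the account of the bonds, as drawn. Two bonds are marked: one forms and one breaks. C5-C8 forms, a new carbon-carbon bond between the aryl-bearing alkene carbon and the alkyne end carbon. O7-C1 breaks, which cuts the propargyl arm from the oxygen. The drawn bonds along the chain shift as well. C4-O7 rises to a double bond, and that is the carbonyl of the aldehyde. C5-C4 drops to a single bond. C1-C9 rises to a double bond. C9-C8 goes from a triple bond to a double bond, and with C1-C9 it makes up the allene. No hydrogen moves from one carbon to another, and the aryl group stays on C5 throughout. At the saddle point the reacting atoms form a ring of six atoms: C5, C4, O7, C1, C9 and C8.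

How far a bond has come means the share that it has made of its change in Wiberg bond order between the path's two ends; energies are electronic, at B3LYP-D3(BJ)/def2-SVP, in the gas phase, counted from the minimum at the reactant end of the path. 28.9 kcal/mol is the barrier, -19.2 kcal/mol the reaction energy. At the saddle point C5-C8 measures 2.30 Å (bond order 0.29) and O7-C1 measures 1.92 Å (bond order 0.42). At the saddle point the two forming and breaking bonds have come 42% of their way on the mean; its class, 206 steps computed alike, has a median of 39%, with eight of ten from 35% to 40%: this step lies over the upper end of that span. Cut in two at their median reaction energy, -23.6 kcal/mol, these steps part so: the more downhill half has its saddle points at a median of 38%, the other half at 40%: in this class the bonds have come less far at the saddle points of the more downhill steps; this step is of the less downhill half. Beside two other classes computed alike, from the most downhill on, each with its median reaction energy and the median of how far the bonds have come at its saddle points: 258 steps of the kind a 1,3-dipolar cycloaddition of a nitrone to an alkyne: -43.2 kcal/mol, 31%; this step's own class, 206 steps: -23.6 kcal/mol, 39%; 167 steps of the kind a [2+2] cycloreversion of a beta-lactone to a ketene and a carbonyl compound: +25.3 kcal/mol, 62%. Eight of ten or more of the steps of this step's class keep within 4 points of its median; allow for as much on a next step of the class; less far the more downhill that next step is.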